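Study notes on one step, groups first, as drawn: `COc1ccccc1[C@H]1CCN(C(=O)/[CH:6]=[CH:8]/c2ccc(NC(C)=O)cc2)C1.C1[CH:4]=[CH:2][CH:7]=[CH:1]1>>COc1ccccc1[C@H]1CCN(C(=O)[C@@H:6]2[C@@H:8](c3ccc(NC(C)=O)cc3)[C@@H:4]3C[C@H:1]2[CH:7]=[CH:2]3)C1`

In the substrate, C6 carries the amide carbonyl, and the amide nitrogen sits in a five-membered ring that bears a methoxyphenyl group. C8 carries a benzene ring with an acetamido group para to the alkene. C6 and C8 are joined by the double bond. In the cyclopentadiene, C4 and C1 are the two alkene carbons joined to the ring methylene.

The drawing shows a Diels-Alder reaction.

Two bonds form, C8-C4 and C6-C1. C6-C8, C4-C2 and C7-C1 drop to single bonds, and C2-C7 rises to a double bond.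

How high should the barrier be, from the structures? The forecaster was shown the drawings, the changing bonds, the method and what was asked, and no number. The forecaster reasoned that nitrogen donation into the carbonyl would weaken the amide's pull on the alkene. It reasoned that the aryl group on C8 would lose part of its conjugation at the saddle point. The forecaster concluded that the alkene would be less reactive than that of a simple acrylamide. The forecaster judged that the reactive, preorganised diene would offset this, and that dispersion attraction to the large substrate would lower the barrier further. It assumed that an electronic barrier in the gas phase would omit the entropy cost.

And the two forming bonds? The forecaster reasoned that the aryl group would hinder approach to C8. It also reasoned that bonding first at C6 would leave benzylic character at C8 for the aryl group to stabilise. The forecaster concluded that the amide's weak polarisation would fail to overcome these effects. It expected C6-C1 to be the shorter bond and C8-C4 the longer. The source of the energies and geometries is OrbMol v2, a neural network potential. The potential mimics ωB97M-V with def2-TZVPD. Energies and geometries both carry a correction from a small network trained on related steps at the potential's target DFT level.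

Now the transition state. C6-C1 in the transition state, 2.23 Å, is longer than C8-C4, 2.17 Å. The blind forecast of 2.31 Å for C8-C4 at the saddle came out 0.14 Å too long. The forecast of 2.17 Å for C6-C1 came out 0.06 Å too short.

GFN2-xTB supplied charges and Wiberg bond orders. How far have the bonds changed at the transition state? The forming bonds carry a bond order of 0.33 for C8-C4 at the transition state and a bond order of 0.32 for C6-C1. The alkene bond of the substrate carries a bond order of 1.43 for C6-C8. Across the diene carbons stand a bond order of 1.45 for C4-C2, a bond order of 1.41 for C2-C7 and a bond order of 1.46 for C7-C1.

Energy next. Gas-phase electronic energy is meant, measured from the separate molecules. The calculation arrives at an activation barrier of 12.6 kcal/mol. The blind guess of 17.0 kcal/mol for the barrier turned out 4.4 kcal/mol too high. One starting conformer stands behind the barrier.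

In the product, the new bonds appear as C8-C4 measuring 1.57 Å at the end of the path and C6-C1 measuring 1.57 Å at the end of the path. The step closes with a reaction energy of -27.5 kcal/mol between the separate, relaxed molecules of the two sides. The carbonyl group on the alkene lies away from the diene (exo), and the other approach is not told here.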